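`COc1cc2ccc(=O)oc2cc1[O:8][C:9](=O)[c:6]1c(C)[nH][n:2][c:4]1-[c:7]1[cH:1]ccc[c:5]1[F:10]`

You asked what it costs to turn the fluorophenyl ring about its bond to the pyrazole, and the answer starts with the neighbours of C4-C7 in this coumarin ester: `COc1cc2ccc(=O)oc2cc1[O:8][C:9](=O)[c:6]1c(C)[nH][n:2][c:4]1-[c:7]1[cH:1]ccc[c:5]1[F:10]`. Next to the axis, C6 bears an acyl carbon, N2 is bare, C5 bears a fluorine and C1 bears a hydrogen. No bond forms or breaks: this is a turn around the bond linking two aromatic rings, through the plane. In the flat form C6 lines up with C1, and N2 with C5. The neural network potential OrbMol v2 provided both energies and geometries.

The forecaster, who had only the drawing and the motion, reasoned that N2 carried just a lone pair and took up almost no room, while C6 held the bulky ester. At the start, the forecaster thought, the ester wanted to stay in the plane of its ring to keep its conjugation, and that pushed the fluorophenyl ring well out of plane, somewhat further than in a simple biaryl. The flat form looked like the favourable pairing sterically, with the ester facing only H1 and the fluorine facing the bare nitrogen, and the forecaster even allowed H1 a weak contact to the ester oxygens. Penalties stayed on the forecaster's list, as the lone pair on N2 repelled F10 and H1 pressed the ester out of plane at a cost in conjugation. New conjugation between the rings in the flat form seemed to pay back only part of that. The forecaster settled on a modest barrier, above that of an unhindered biaryl yet far from locked, with relaxation of the ester holding it down.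

Here is what the calculation found, taken in an order you can check against that forecast. Start with the twist. The angle between the two ring planes is about 55° in the form it leaves, 10° in the transition structure and about 80° in the form it reaches. Set the first of those angles beside the forecast. The guess of 50° for the twist at the start was about 5° too narrow. Now read the geometry around the moving bond. The torsion angle C6-C4-C7-C5 measures 167° at the saddle. C4-C7 is 1.48 Å at all three points. The angle N2-C4-C7 moves from 120° in the form it leaves to 119° in the transition state and to 121° in the form it reaches. Before the next number, note that O8 is the ester oxygen between C9 and the coumarin, and that H1 sits on C1. At the transition state, where C6 meets C1, O8···H1 is down to 2.08 Å. On the edge where N2 faces C5, the closest contact at the transition state is N2···F10 at 2.60 Å. Now look past the rings, toward the coumarin end of the molecule. The group joined through C9-C6 turns as well.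

The energies answer your question. Gas-phase electronic energy is meant, measured from the first minimum. The turn costs a 9.0 kcal/mol barrier. The path started from a single starting conformer. The step ends 1.3 kcal/mol above its start. The profile also holds a return barrier of 7.7 kcal/mol. The potential approximates ωB97M-V in def2-TZVPD. Last comes the verdict on the energy. On the barrier the forecaster named 5.0 kcal/mol, which is 4.0 kcal/mol too low. Only this passage was computed, not the one that brings C6 past C5.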